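Which bonds change in the step `C=[C:5](C)[CH2:6][C@H:1](C)[C:3](C)=O>>C[CH:1]=[CH2:6].C=[C:5](C)[C:3](C)=O`, and how high is its barrier? C3-C5 has to be made, C1-C3 and C6-C5 have to be broken, and C1-C6 rises to a double bond. A carbon-carbon bond forms, two carbon-carbon bonds break and a carbon-carbon single bond becomes a double bond: this pattern the step shares with the other members of its class, steps that start from one molecule, all from two public data sets, all recomputed at one level. For the class it counts which bonds change and which of them share an atom, nothing else in the molecule; no member has more than 10 non-hydrogen atoms.

The reactant is one open-chain molecule, a ketone that also holds a terminal alkene. C3 is the carbonyl carbon: it carries the oxygen and a methyl group, and it is bonded to C1. C1 is a stereocentre that carries a hydrogen and a methyl group and links C3 to C6. C6 is a methylene group between C1 and C5. C5 is an alkene carbon, double-bonded to an unlabelled methylene end, and it carries a methyl group. The labelled carbons make up a chain of four atoms, running C3, C1, C6, C5, and the new bond C3-C5 joins the two ends of that chain. At the saddle point C1, C3, C5 and C6 form a ring of four atoms. The step gives two molecules. One is propene, `[CH2:6]=[CH:1]C`, with C1 now a doubly bonded carbon that carries a hydrogen and a methyl group, and C6 its methylene end. The other is `C=[C:5](C)[C:3](C)=O`, a ketone in which C3 is bonded to the alkene carbon C5.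

In this class one molecule passes through the saddle point; its barriers here are measured from the minimum at the reactant end of the path, at B3LYP-D3(BJ)/def2-SVP, on that level's own geometries and harmonic frequencies, the gas ideal at 1 atm, 298.15 K. From electronic to Gibbs free energy a barrier adds three changes: zero-point energy, thermal enthalpy, and entropy times minus the temperature. -1.9 kcal/mol: that is the correction of this step, whose barrier is 88.0 kcal/mol in electronic energy and 86.1 kcal/mol in free energy. Four in five of 406 counted steps of the class show a correction from -3.5 kcal/mol to -1.0 kcal/mol, median -2.1 kcal/mol; this step's correction lies inside that range. For a further step of the class: its electronic barrier less 2.1 kcal/mol, margin 1.4 kcal/mol: enough in at least four of five counted steps. Here: 88.0 kcal/mol less 2.1 kcal/mol leaves 85.9 kcal/mol, against 86.1 kcal/mol computed: 0.2 kcal/mol apart, inside the margin.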